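A: Start with what the forecaster could see: the two drawn structures, the bonds that change, and the question put to it. What it lacked was any geometry, any energy, any computed figure at all.

B: Then lay out the structures as drawn.

A: The reactant is `C[C:1](=O)[C@@H:2](O)[N:3]=[C:6]=O`. C2 carries a hydroxyl group, the acetyl carbon C1 and the isocyanate nitrogen N3. The product is `C[C:1](=O)[N:3]1[C:6](=O)[C@@H:2]1O`, in which N3, C6 and C2 make a three-membered ring, with the acetyl group now on nitrogen.

B: And the bond changes, by label?

A: C2-C1 breaks. C1-N3 forms. C2-C6 forms, and that closes the small ring. At the saddle point the reacting atoms C1, C2, N3 and C6 form a ring of four atoms.

B: What did the forecaster make of that?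

A: The forecaster pictured C1 sliding across from C2 to N3 through a bridged arrangement, partly bonded to both. It reasoned that C2 would take on carbanion-like character with only weak support from the hydroxyl group. The forecaster argued that the isocyanate would have to bend for C6 to accept a bond from C2. It thought the small ring with its carbonyl group would make the product costly and the reaction uphill.

B: Leading to which commitments?

A: The forecaster expected a high barrier. It reasoned that an uphill step with several bonds changing at once should have a late transition state. It therefore expected C2-C1 to be stretched a good way and C2-C6 to be already fairly short.

B: Now the optimised saddle point. Take the ring-closing bond.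

A: The computed geometry has C2-C6 measuring 1.67 Å at the transition state, against C2-C6 measuring 1.49 Å at the product end of the path. On that distance, the blind forecast of 1.95 Å for C2-C6 at the transition state was 0.28 Å too long.

B: The bond that the acetyl group gives up?

A: It starts as C2-C1 measuring 1.56 Å at the reactant end of the path, and the saddle point shows C2-C1 measuring 1.81 Å at the transition state. The forecast of 2.05 Å for C2-C1 was 0.24 Å too long.

B: And the acetyl carbon's new partner?

A: The same geometry holds C1-N3 measuring 1.68 Å, and the path ends with C1-N3 measuring 1.41 Å at the product end of the path.

B: Lengths are one gauge. How far have the bonds come electronically?

A: A convention is needed here: bond orders are Wiberg bond orders in the IAO basis and charges are IAO charges, at B3LYP-D3(BJ)/def2-SVP. Between the two new bonds, the bond order of C2-C6 at the transition state, 0.57, and that of C1-N3, 0.55, are about the same. The departing bond appears as C2-C1 with a bond order of 0.48 at the transition state, and the isocyanate bond as N3-C6 with a bond order of 1.42.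

B: As progress?

A: C2-C6 has made 64% of its change in bond order, and C1-N3 has made 53% of its change in bond order. For the acetyl bond to carbon, C2-C1 has made 48% of its change in bond order. Over the set, on average the three forming and breaking bonds stand at 55% of their change in bond order.

B: How many stages does the path have?

A: According to the calculation, along the path the bonds change in one stage.

B: Where does that place the saddle point?

A: As to position, the blind forecast that the transition state would be late does not hold: the saddle point is central.

B: Energies, then. On what footing?

A: For all of them, what follows is electronic energy at ωB97M-V/def2-TZVP on geometries from B3LYP-D3(BJ)/def2-SVP in the gas phase wherever nothing else is named, with each barrier counted from the minimum at the reactant end of the path. The ring product comes with a reaction energy in electronic energy between the minima at the two ends of the path at ωB97M-V/def2-TZVP//B3LYP-D3(BJ)/def2-SVP in the gas phase that comes to 31.3 kcal/mol.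

B: Do the functionals differ on the climb?

A: One of them yields a barrier in electronic energy above the minimum at the reactant end of the path at B3LYP-D3(BJ)/def2-SVP in the gas phase that comes to 86.8 kcal/mol. A second yields a barrier in electronic energy above the minimum at the reactant end of the path at M06-2X/def2-TZVP//B3LYP-D3(BJ)/def2-SVP in the gas phase that comes to 84.5 kcal/mol.

B: And the level that was asked about?

A: There the step has a barrier in electronic energy above the minimum at the reactant end of the path at ωB97M-V/def2-TZVP//B3LYP-D3(BJ)/def2-SVP in the gas phase that comes to 85.5 kcal/mol. Regarding the height of the step, the blind forecast of 55.0 kcal/mol for the barrier in electronic energy above the minimum at the reactant end of the path at ωB97M-V/def2-TZVP//B3LYP-D3(BJ)/def2-SVP in the gas phase was 30.5 kcal/mol too low.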